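`CC(=O)[C:8]#[N+:4][O-:6].C[C:1]#[C:5]C=O`

Let us draw the ring of five atoms in which everything happens: C8, N4 and O6 from one molecule, C5 and C1 from the other. The three-atom partner is `CC(=O)[C:8]#[N+:4][O-:6]`. In it C8 carries an acetyl group and is drawn with a triple bond to N4; N4 bears the formal positive charge and O6 the negative one. The two-atom partner is `C[C:1]#[C:5]C=O`, an alkyne with a methyl group on C1 and a formyl group on C5. The product we write as `CC(=O)[c:8]1[n:4][o:6][c:5](C=O)[c:1]1C`, a five-membered ring holding one nitrogen and one oxygen next to each other.

What has to happen can be read from the drawings. C8-C1 forms, and O6-C5 forms, and with these two the ring is closed. In the drawings the triple bond C8-N4 and the triple bond C1-C5 both end up as ring bonds of the product. The methyl-bearing carbon C1 is joined to the acetyl-bearing C8, and the formyl-bearing C5 is joined to O6.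

We put our questions on the board and leave them open. Do the two new bonds change together or one after the other? Where on the way does the energy reach its top, and how high is that top? What do the two new contacts look like near the top, and what do they look like on the product side?

Two conventions before any number goes up. For the energies, unless something else is named, an energy here is an electronic energy at B3LYP-D3(BJ)/def2-SVP in the gas phase, and a barrier is counted from the complex of the two partners. For the bonds, bond orders are Wiberg bond orders in the IAO basis.

Now we walk from the reactant end. We begin with the height of the top: the geometry's own method yields a barrier of 15.3 kcal/mol in electronic energy above the complex of the two partners at B3LYP-D3(BJ)/def2-SVP in the gas phase. Beside it we write the second method on the same geometry, which has a barrier of 17.8 kcal/mol in electronic energy above the complex of the two partners at ωB97M-V/def2-TZVP//B3LYP-D3(BJ)/def2-SVP in the gas phase. As for the place of that top, the transition state lies at 22% of the stretch of the path in which the bonds change.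

Close to it we stop and look at the two gaps across the ring, carbon to carbon on one side and oxygen to carbon on the other: at 25% of the stretch of the path in which the bonds change the electronic energy at B3LYP-D3(BJ)/def2-SVP in the gas phase is 15.2 kcal/mol above the complex of the two partners, with C8-C1 at 2.14 Å (bond order 0.34), O6-C5 at 2.42 Å (0.17).

Next we move on toward the product end and look at the same two contacts again, asking what each of them has become and where the energy now stands. In the calculation, at 74% of that stretch the energy is -23.8 kcal/mol, with C8-C1 at 1.54 Å (bond order 1.02), O6-C5 at 1.89 Å (0.69).

That leaves the question of sequence, which we take from the whole path and not from one stop on it: along the path C8-C1 changes before O6-C5.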